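Two paths leave the same starting structure, `[CH2:4]=[CH:5][C@@H:3]([S:8][C:6]#[N:7])C1CCCC1`, and they go by two names, the E-alkene path and the Z-alkene path. In this molecule C3 carries the five-membered carbon ring, the sulfur atom S8 and a vinyl group whose terminal carbon is C4, with C5 between C3 and C4. S8 is bonded to C6, and C6 is triply bonded to N7. The Z-alkene path is drawn as `C1CCC([C@@H:3]([CH:5]=[CH2:4])[S:8][C:6]#[N:7])C1>>C1CCC(/[CH:3]=[CH:5]\[CH2:4][N:7]=[C:6]=[S:8])C1`, and the E-alkene path as `C1CCC([C@@H:3]([CH:5]=[CH2:4])[S:8][C:6]#[N:7])C1>>C1CCC(/[CH:3]=[CH:5]/[CH2:4][N:7]=[C:6]=[S:8])C1`. The drawn changes are the same on both: N7-C4 forms and S8-C3 breaks. C5-C4 drops to a single bond, C6-N7 drops to a double bond, C3-C5 rises to a double bond, and C6-S8 rises to a double bond. The unit of S8, C6 and N7 therefore moves across the three carbons C3, C5 and C4: the reactant holds it at C3 through sulfur, and the product holds it at C4 through nitrogen. In each path the reacting atoms S8, C3, C5, C4, N7 and C6 form a ring of six atoms at the transition state. The two products differ in the alkene between C3 and C5, which is E on one path and Z on the other.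

Several questions are open. Where on each path does the transition state stand? How high is each barrier, counted from the one reactant? Which of the two drawn bonds has come further at each transition state? What do the two products give in energy?

Bond orders are Wiberg bond orders in the IAO basis and charges are IAO charges, at B3LYP-D3(BJ)/def2-SVP. On the position of the saddle points along the two paths, the transition state is central in both paths. For the energies, the setting, unless another is named: electronic energy, ωB97M-V/def2-TZVP//B3LYP-D3(BJ)/def2-SVP, the gas phase; a barrier is measured from the reactant at its lowest located minimum. Both paths leave the one reactant, and from the E-alkene path to the Z-alkene path the barrier in electronic energy above the reactant at its lowest located minimum at ωB97M-V/def2-TZVP//B3LYP-D3(BJ)/def2-SVP in the gas phase goes up by 1.8 kcal/mol, from 24.8 kcal/mol to 26.6 kcal/mol. On that gap, the E-alkene path is favoured over the Z-alkene path, of the paths computed.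

What sets the two transition states apart? Set side by side at the saddle points, the two paths are about the same in the mean share of their change in bond order that the two forming and breaking bonds have made, the charge on N7, the charge on S8, the charge on C3, the charge on C4 and the synchronicity, all at the transition state. The next question concerns the two drawn bonds on each path taken alone. On the E-alkene path, at the E-alkene transition state, N7-C4 is less advanced than S8-C3. The other path has its own answer: S8-C3 is further along than N7-C4 at the Z-alkene transition state.

Now the two products, which carry the same atoms and the same bonds and differ in the alkene. Between the two ends of each path, the reaction energy in electronic energy between the reactant and the product, each at its lowest located minimum at ωB97M-V/def2-TZVP//B3LYP-D3(BJ)/def2-SVP in the gas phase on the Z-alkene path, -3.2 kcal/mol, is higher than that on the E-alkene path, -4.4 kcal/mol.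

How do the barriers stand on the method that supplied the geometries? The barrier in electronic energy above the reactant at its lowest located minimum at B3LYP-D3(BJ)/def2-SVP in the gas phase on the E-alkene path, 16.3 kcal/mol, is lower than that on the Z-alkene path, 17.5 kcal/mol.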